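Start with the groups on and next to the reacting atoms of this step, as you can read them from the drawing: `[H]/N=[CH:6]/[CH2:5]/[N:7]=[N:4]/C>>[H]/N=[CH:6]/[N:4](C)[N:7]=[CH2:5]`. The steps of its class are taken from two public data sets and computed anew: those in which the same pattern of bonds between the same elements forms, breaks and changes in order. What do you have on the left? You have an open chain with an azo group in it. N7 and N4 are joined by a double bond. N4 carries a methyl group, and N7 carries the methylene carbon C5. C5 bears two hydrogens and has one other neighbour, C6. And what is C6? It is an imine carbon: it bears one hydrogen and a double bond to a nitrogen that has a hydrogen of its own. One methylene carbon therefore separates the imine group from the azo group, and you can trace a chain of four atoms: C6, C5, N7, N4. C6 and N4, the two ends of that chain, share no bond in the reactant.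

Which bonds change? C5-C6 breaks and C6-N4 forms, so the imine group passes from C5 to N4. In the same step, C5-N7 rises to a double bond and N7-N4 drops to a single bond. At the saddle point, the reacting atoms C5, C6, N4 and N7 form a ring of four atoms. The methyl group stays on N4, and the double bond inside the imine group stands as drawn on both sides.

What is new in the product? N4 now bears three neighbours through single bonds: the methyl carbon, N7 and C6. C5 is now a methylene end, with its two hydrogens and a double bond to N7.

Counted from the minimum at the reactant end of the path: electronic energies, gas phase, geometries from B3LYP-D3(BJ)/def2-SVP throughout. This step's barrier is 55.9 kcal/mol at M06-2X/def2-TZVP and 56.3 kcal/mol at ωB97M-V/def2-TZVP: it moves by +0.4 kcal/mol. Its class, 30 steps computed alike, has a median of -0.2 kcal/mol for that change, with eight of ten from -0.7 kcal/mol to +0.5 kcal/mol: this step lies inside that span. Between M06-2X/def2-TZVP and ωB97M-V/def2-TZVP the class's median move is small, -0.2 kcal/mol: on a next step of this class computed alike it is the allowance that counts: 0.7 kcal/mol around the barrier at M06-2X/def2-TZVP with the median added, as in eight of ten or more of these steps. This step's own sum, 55.7 kcal/mol, misses its barrier at ωB97M-V/def2-TZVP by 0.6 kcal/mol: within the allowance; with nothing added the two barriers lie 0.4 kcal/mol apart; this step is one of the 30 steps counted.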